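Note to self: one pair of molecules, two ways to close the ring. The starting structures are the same on both paths, `O=[C:3]=[C:9](Cl)Cl` and `CC(C)[C:5]#[C:1]C(F)(F)F`, and what differs is which alkyne carbon goes to C3 and which to C9. C3 carries the oxygen and C9 carries both chlorines. On the alkyne, C5 carries the isopropyl group and C1 carries the trifluoromethyl group. So the heavier-group carbon is C1 and the lighter-group carbon is C5.

The heavier-group carbon to carbonyl carbon path is drawn as `O=[C:3]=[C:9](Cl)Cl.CC(C)[C:5]#[C:1]C(F)(F)F>>CC(C)[C:5]1=[C:1](C(F)(F)F)[C:3](=O)[C:9]1(Cl)Cl`, and there C9-C5 and C3-C1 form. The lighter-group carbon to carbonyl carbon path is drawn as `O=[C:3]=[C:9](Cl)Cl.CC(C)[C:5]#[C:1]C(F)(F)F>>CC(C)[C:5]1=[C:1](C(F)(F)F)[C:9](Cl)(Cl)[C:3]1=O`, and there C9-C1 and C3-C5 form. Each product, `CC(C)[C:5]1=[C:1](C(F)(F)F)[C:3](=O)[C:9]1(Cl)Cl` and `CC(C)[C:5]1=[C:1](C(F)(F)F)[C:9](Cl)(Cl)[C:3]1=O`, holds a four-membered ring. In both, C9-C3 drops to a single bond, and a double bond joins C1 and C5. The ring carbonyl carbon C3 is bonded to C1 in one product and to C5 in the other, and C9 with its chlorines takes the remaining alkyne carbon.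

For the rest of these notes, by bond order is meant the Wiberg bond order in the IAO basis, by charge the IAO charge, at B3LYP-D3(BJ)/def2-SVP. Three questions are open. How far has each new bond come at its transition state? How high is each barrier from the shared zero? What charges do the four reacting carbons carry there?

Geometry comes up for the reader here. The optimised structure has lengths of 2.91 Å for C9-C5 and 1.87 Å for C3-C1 at the transition state of the heavier-group carbon to carbonyl carbon path. The rival saddle point has lengths of 2.79 Å for C9-C1 and 1.75 Å for C3-C5 at the transition state of the lighter-group carbon to carbonyl carbon path.

Now the energies, and unless the sentence names something else, read every energy as electronic energy at ωB97M-V/def2-TZVP on geometries from B3LYP-D3(BJ)/def2-SVP in the gas phase and every barrier as measured from the separated molecules. Both barriers start from the same pair of molecules. In the calculation, going from the heavier-group carbon to carbonyl carbon path to the lighter-group carbon to carbonyl carbon path raises the barrier in electronic energy above the separated molecules at ωB97M-V/def2-TZVP//B3LYP-D3(BJ)/def2-SVP in the gas phase by 5.8 kcal/mol, from 15.8 kcal/mol to 21.6 kcal/mol. For the verdict, the heavier-group carbon to carbonyl carbon path is favoured over the lighter-group carbon to carbonyl carbon path, of the paths computed. Next, the two products against the starting pair: the reaction energy in electronic energy between the separate, relaxed molecules of the two sides at ωB97M-V/def2-TZVP//B3LYP-D3(BJ)/def2-SVP in the gas phase on the lighter-group carbon to carbonyl carbon path, -56.2 kcal/mol, is higher than that on the heavier-group carbon to carbonyl carbon path, -57.4 kcal/mol.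

What sets the two saddle points apart? Begin at C9, the carbon with the chlorines, where the charge on C9 at the transition state of the lighter-group carbon to carbonyl carbon path, -0.18 e, is more positive than that at the transition state of the heavier-group carbon to carbonyl carbon path, -0.21 e. Then the carbon bearing the oxygen: the charge on C3 at the transition state of the heavier-group carbon to carbonyl carbon path, 0.32 e, and that at the transition state of the lighter-group carbon to carbonyl carbon path, 0.31 e, are about the same. The alkyne carbons carry a charge of -0.10 e on C1 at the transition state of the heavier-group carbon to carbonyl carbon path and a charge of 0.14 e on C5. On the rival saddle point they carry a charge of -0.02 e on C1 at the transition state of the lighter-group carbon to carbonyl carbon path and a charge of 0.05 e on C5.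

Which new bond has come further on each path? C3-C1 is further along than C9-C5 at the transition state of the heavier-group carbon to carbonyl carbon path, and at the transition state of the lighter-group carbon to carbonyl carbon path, C3-C5 is further along than C9-C1. Where do the saddle points stand along the paths? Computed, the transition state is early in both paths. And the barriers from the method that made the geometries? The barrier in electronic energy above the separated molecules at B3LYP-D3(BJ)/def2-SVP in the gas phase on the lighter-group carbon to carbonyl carbon path, 13.8 kcal/mol, is higher than that on the heavier-group carbon to carbonyl carbon path, 9.7 kcal/mol.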